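What happens to the bonds between the two sides of `C[Si](C)(C)C/C=[C:7]1/[CH2:4][C:3](=O)[O:9]1>>C[Si](C)(C)CC=[C:7]=[O:9].O=[C:3]=[CH2:4]`, and what does the calculation give for the step? In the reactant `C[Si](C)(C)C/C=[C:7]1/[CH2:4][C:3](=O)[O:9]1`, C3 bears a carbonyl oxygen, C4 is a methylene carbon, O9 is the ring oxygen, and C7 bears an exocyclic double bond to a carbon that carries a trimethylsilylmethyl group. As drawn, from left to right, this step is a [2+2] cycloreversion of a 4-alkylidene beta-lactone to two ketenes. The reactant is a lactone with one four-membered ring, and neither product holds a ring. The right side consists of two separate molecules, `C[Si](C)(C)CC=[C:7]=[O:9]` and `[CH2:4]=[C:3]=O`: a ketene that carries the trimethylsilylmethyl group and the unsubstituted ketene. C4-C7 breaks, and C3-O9 breaks. These two bonds are opposite edges of the ring, so the ring divides into the pair C3 and C4 and the pair C7 and O9. The drawing holds no bond on the right between atoms that are unbonded on the left. C4-C3 rises to a double bond, and C3 with its carbonyl oxygen and the methylene carbon C4 makes up the unsubstituted ketene. O9-C7 rises to a double bond, and the exocyclic double bond at C7 is the carbon-carbon double bond of the substituted ketene. The level is B3LYP-D3(BJ)/def2-SVP in the gas phase, for geometries and harmonic frequencies too; both reaction energies are differences between the separate, relaxed molecules of the two sides, product side less reactant side; the class is one in which one molecule becomes two; each species counts as an ideal gas at 1 atm, 298.15 K. A correction of -17.5 kcal/mol leads from this step's reaction energy of 31.0 kcal/mol in electronic energy to 13.5 kcal/mol in free energy. By itself the entropy term is -13.7 kcal/mol: each of the two products has translation and rotation of its own, where the one reactant had a single share; zero-point energy and thermal enthalpy make up the other -3.8 kcal/mol of the correction. Whatever the class, over 8,144 computed steps in which one molecule becomes two, the largest with 24 non-hydrogen atoms, the corrections have their median at -15.1 kcal/mol; -17.1 kcal/mol to -13.3 kcal/mol holds four in five; so a step of no known class is estimated by its electronic reaction energy less 15.1 kcal/mol, with 2.0 kcal/mol as the margin. The margin is too narrow for some kinds of splitting, though, which take off about 18 kcal/mol. For the 54 steps counted in this class alone the correction has a median of -17.2 kcal/mol and spans -17.7 kcal/mol to -16.9 kcal/mol in four cases of five; this step lies inside that range. For a further step of the class: take 17.2 kcal/mol off its electronic reaction energy to obtain the one in free energy; margin 0.5 kcal/mol, that range's farthest reach from its median; a margin here is on the correction alone, not on the reaction energy's own accuracy. On this step the coarser rule gives 15.9 kcal/mol against 13.5 kcal/mol computed: 2.4 kcal/mol apart, outside the coarser rule's margin of 2.0 kcal/mol. With the class's median instead, 31.0 kcal/mol less 17.2 kcal/mol makes 13.8 kcal/mol, 0.3 kcal/mol away from the computed 13.5 kcal/mol, inside the class's margin of 0.5 kcal/mol; of the two the class's rule lands nearer.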